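Start with the drawing alone: `Cc1[c:1]([O-:2])c2c(C(=O)C=C(OC)C2=O)n1C.[CH2:5](C=C)[Br:7]>>C1(C=C(C(=O)c2c1n(C)c([c:1]2[O:2][CH2:5]C=C)C)OC)=O.[Br-:7]`

O2 carries the negative charge and is bonded to C1, a carbon of a five-membered ring whose nitrogen bears a methyl group. One ring neighbour of C1 carries a further methyl group. The other is a fusion carbon shared with a six-membered ring that holds two carbonyl groups and a methoxy group. In the other reactant, C5 is a methylene carbon that bears Br7 and a vinyl group. In the drawn structures, O2-C5 forms and C5-Br7 breaks.

The drawing shows a displacement of halide from an alkyl halide by an aryloxide.

What has to be known next? How far apart are these atoms at the transition state, and does Br7 stand opposite O2 at C5? Two references are needed before any answer means anything. For the bond being broken there is a C5-Br7 distance of 1.99 Å at the reactant end, and for the bond being made there is an O2-C5 distance of 1.45 Å in the path's last minimum. Against these two references, the calculation finds lengths of 2.07 Å for O2-C5 and 2.48 Å for C5-Br7 in the transition structure. And the alignment at C5? The optimised structure has an angle O2-C5-Br7 of 164° at the saddle point.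

How much bonding do those lengths carry? Here Wiberg bond orders and charges are those of GFN2-xTB. The two reacting bonds come out with an O2-C5 bond order of 0.27 at the transition state and a C5-Br7 bond order of 0.47. What of the link between C1 and O2, drawn single on both sides? Its computed value is a C1-O2 bond order of 1.36.

Which partner supplies the electrons? The substrate has given up charge at the saddle point, and the allyl bromide has taken up charge at the saddle point.

How high is this step, then?

The origin of the energies and structures is the neural network potential OrbMol v2.

For the energy that comes next, the measure is gas-phase electronic energy, from the partners' complex, unless said otherwise.

The step has a barrier of 13.8 kcal/mol. The path was traced from a single starting conformer. The potential mimics ωB97M-V/def2-TZVPD.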